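`CO[C:1]1=[CH:6][CH:3]=[CH:4][C@@H:8]1[SiH3:2]`

What does exchanging the methoxy group on C1 for a trimethylsilyl group do to the barrier of a silyl shift around a five-membered carbon ring? Both reactants, `CO[C:1]1=[CH:6][CH:3]=[CH:4][C@@H:8]1[SiH3:2]` and `C[Si](C)(C)[C:1]1=[CH:6][CH:3]=[CH:4][C@@H:8]1[SiH3:2]`, carry the silyl group on C8, the saturated ring carbon. C1 is bonded to C8 and bears the group that varies: methoxy in one member, trimethylsilyl in the other. The silyl group moves from C8 to C1, so Si2-C1 forms and Si2-C8 breaks. C8-C4 and C6-C3 rise to double bonds, while C1-C6 and C3-C4 drop to single bonds. The change therefore sits directly on an atom that gains a bond, with the neighbouring atom losing one.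

The forecaster pictured the methoxy group as compact, with nothing in the way of the arriving silicon. It expected the trimethylsilyl group to stand partly in the way at C1. The forecaster thought that a silicon substituent would help with negative character on the carbon next to it, but it judged that two silicon centres at one carbon would outweigh that gain. The forecaster concluded that the methoxy member would have the lower barrier, and it guessed a size for the gap.

Unless something else is named, an energy here is an electronic energy at ωB97M-V/def2-TZVP on geometries from B3LYP-D3(BJ)/def2-SVP in the gas phase, and a barrier is counted from the reactant at its lowest located minimum. The blind forecast that the methoxy member would have the lower barrier does not hold: the barrier in electronic energy above the reactant at its lowest located minimum at ωB97M-V/def2-TZVP//B3LYP-D3(BJ)/def2-SVP in the gas phase for the methoxy member, 19.3 kcal/mol, is higher than that for the trimethylsilyl member, 10.4 kcal/mol. On the size of that gap, the blind forecast of 2.0 kcal/mol for the gap by which the methoxy member would lie below the other, both barriers taken in electronic energy above the reactant at its lowest located minimum at ωB97M-V/def2-TZVP//B3LYP-D3(BJ)/def2-SVP in the gas phase, came out 10.9 kcal/mol too large. In the calculation, the barrier in electronic energy above the reactant at its lowest located minimum at ωB97M-V/def2-TZVP//B3LYP-D3(BJ)/def2-SVP in the gas phase of the trimethylsilyl member lies 8.9 kcal/mol below that of the methoxy member.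

What happens at the transition states? Bond orders are Wiberg bond orders in the IAO basis, at B3LYP-D3(BJ)/def2-SVP. The group sits on C1, and the bond to ask about now is Si2-C1. In length, Si2-C1 at the transition state of the trimethylsilyl member, 2.18 Å, is longer than that bond at the transition state of the methoxy member, 2.13 Å. In bond order, the share of its change in bond order that Si2-C1 has made at the transition state of the trimethylsilyl member, 46%, is smaller than that at the transition state of the methoxy member, 59%. Then comes Si2-C8, the bond that breaks at the neighbour of C1. As a distance, Si2-C8 at the transition state of the trimethylsilyl member, 2.11 Å, is shorter than that bond at the transition state of the methoxy member, 2.24 Å. On progress, the share of its change in bond order that Si2-C8 has made at the transition state of the trimethylsilyl member, 44%, is smaller than that at the transition state of the methoxy member, 61%. Within the methoxy member, Si2-C8 at the transition state of the methoxy member, 2.24 Å, is longer than Si2-C1, 2.13 Å, and the transition state of the methoxy member is late. Within the trimethylsilyl member, Si2-C1 at the transition state of the trimethylsilyl member, 2.18 Å, is longer than Si2-C8, 2.11 Å, and the transition state of the trimethylsilyl member is central.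

Where does the step end? In the product, C1 carries the silyl group beside the varied group, and the ring holds its double bonds at C8-C4 and C6-C3. Comparing the two sides, the reaction energy in electronic energy between the separate, relaxed molecules of the two sides at ωB97M-V/def2-TZVP//B3LYP-D3(BJ)/def2-SVP in the gas phase for the trimethylsilyl member, -4.4 kcal/mol, is lower than that for the methoxy member, 14.1 kcal/mol. For comparison, the barrier in electronic energy above the reactant at its lowest located minimum at B3LYP-D3(BJ)/def2-SVP in the gas phase for the trimethylsilyl member, 12.5 kcal/mol, is lower than that for the methoxy member, 20.9 kcal/mol.

Does the Si2-C8 distance at the transition state go along with the barrier here?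

In this pair the lower barrier in electronic energy above the reactant at its lowest located minimum at ωB97M-V/def2-TZVP//B3LYP-D3(BJ)/def2-SVP in the gas phase goes with the shorter Si2-C8 distance at the transition state.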